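`[CH2:8]=[N+:4]=[N-:2].CC/[CH:3]=[CH:1]/[N+](=O)[O-]>>CC[C@H:3]1[N:2]=[N:4][CH2:8][C@@H:1]1[N+](=O)[O-]`

`[CH2:8]=[N+:4]=[N-:2].CC(C)(C)/[CH:3]=[CH:1]/[N+](=O)[O-]>>CC(C)(C)[C@@H:3]1[N:2]=[N:4][CH2:8][C@H:1]1[N+](=O)[O-]`

Taken from left to right as drawn, the one reaction is a 1,3-dipolar cycloaddition of a diazo compound to an alkene and so is the other.

The ethyl member and the tert-butyl member have one left-hand molecule in common: diazomethane, a three-atom chain running from the methylene carbon C8 through N4, which carries a positive formal charge, to N2, which carries a negative one. The second left-hand molecule of each is an open-chain alkene with a C1-C3 double bond, a nitro group on C1 and an alkyl group on C3, the two groups trans across that double bond. The right-hand side of each holds one molecule, a five-membered ring made of C1, C3, N2, N4 and C8, with no formal charge on N2 or N4 and with C1 and C3 as stereocentres. The right-hand side has two bonds that the left-hand side lacks: C8-C1 forms and N2-C3 forms. C8-N4 drops to a single bond, and C1-C3 drops to a single bond. The one group that is changed is the alkyl group: ethyl in the ethyl member, tert-butyl in the tert-butyl member. On each side it sits on C3 itself, an atom whose bonds change.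

For both members the reaction energy is taken between the separate, relaxed molecules of the two sides, right-hand side less left-hand side; gas phase and electronic energy are common to the four reaction energies; lower means more negative or less positive, and a lower member is named only where the two differ by more than 1.0 kcal/mol; reactants and products keep the structures optimised at B3LYP-D3(BJ)/def2-SVP, at whichever level their energy is computed. At B3LYP-D3(BJ)/def2-SVP, -34.0 kcal/mol is computed as the reaction energy of the ethyl member, -35.1 kcal/mol as that of the tert-butyl member, so that the tert-butyl member lies 1.1 kcal/mol lower. At ωB97M-V/def2-TZVP the ethyl member shows a reaction energy of -39.3 kcal/mol, the tert-butyl member one of -39.9 kcal/mol; with a difference of 0.6 kcal/mol no lower member is named. Run the tert-butyl member's reaction forwards and the ethyl member's backwards, on paper: the energy of that exchange is the tert-butyl member's reaction energy less the ethyl member's. The ethyl member's reaction energy shifts by -5.3 kcal/mol between B3LYP-D3(BJ)/def2-SVP and ωB97M-V/def2-TZVP; the tert-butyl member's shifts by -4.8 kcal/mol; the difference between the two changes by 0.5 kcal/mol, from -1.1 kcal/mol to -0.6 kcal/mol. Within the class (132 counted pairs from 150 reactions), one reaction energy shifts by 5.8 kcal/mol and a pair's difference by 0.5 kcal/mol (median sizes); in eight pairs out of ten the difference changes by 1.3 kcal/mol at most; 92 pairs can be ranked at B3LYP-D3(BJ)/def2-SVP, and at ωB97M-V/def2-TZVP the ranking is unchanged in 77, reversed in none and lost, as too close, in 15; that count includes this pair. In the case of one more pair from this class, take the difference at ωB97M-V/def2-TZVP to be its value at B3LYP-D3(BJ)/def2-SVP: within 1.3 kcal/mol of that value eight times out of ten; in 77 of the 92 ranked pairs the lower member stays the same; one reaction energy alone shifts by 5.8 kcal/mol in the median, at least double the 0.5 kcal/mol of a difference; what is measured is the change of level, not the error of either level. Held against that rule, this pair's difference changes by 0.5 kcal/mol, within the rule's 1.3 kcal/mol; and a ranking is possible at B3LYP-D3(BJ)/def2-SVP (the tert-butyl member lower) but not at ωB97M-V/def2-TZVP.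

How often such an estimate holds was counted on some computed cases of the class; for further cases it may hold less often.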